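In `Clc1ccc([NH2+:4][BH3-:5])cc1.[CH2:9]=[O:3]>>Clc1ccc([NH:4][BH2:5])cc1.[CH3:9][OH:3]` the bonds to make are H4-O3 and H5-C9 and the bonds to break are H4-N4 and B5-H5: in the same step, H4 goes from nitrogen to oxygen and H5 goes from boron to carbon. Two molecules start this. One is an amine borane, with N4 joined to B5 and to a benzene ring that has chlorine on the ring carbon para to N4. N4 carries two hydrogens, H4 among them, and a formal plus charge. B5 carries three hydrogens, H5 among them, and a formal minus charge. The other molecule is formaldehyde: C9 with two hydrogens, doubly bonded to O3, and nothing else on either atom. On the carbonyl side, C9-O3 drops to a single bond, which gives methanol, with three hydrogens on C9 and the former H4 on O3. On the amine side, N4 now bears one hydrogen and B5 two, and neither atom has a formal charge.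

Of this reaction's class 41 reactions are computed by us and summarised on a card (the numbers of one class's reactions, counted together); each is, as drawn, a transfer of two hydrogens from an amine borane to a carbonyl group; without exception they pair ammonia borane with an aldehyde whose formyl group stands on a saturated carbon, or a ketone, or an amine borane with formaldehyde, an aldehyde whose formyl group stands on a saturated carbon, or a ketone; their size: 8 to 11 non-hydrogen atoms in all. The level is ωB97M-V/def2-TZVP//B3LYP-D3(BJ)/def2-SVP in the gas phase, the energies are electronic, and a barrier counts from the separated molecules. Eight of ten barriers of the card lie between 1.3 kcal/mol and 7.8 kcal/mol; the median is 3.4 kcal/mol. As an estimate for a member left out, the median of the others has a mean absolute error of 2.3 kcal/mol; for 46% of the members it lies within two kcal/mol. For this reaction, left out of the count, the card says 3.6 kcal/mol. Calculated, this reaction's barrier is 1.5 kcal/mol. This reaction's barrier falls inside the span of eight of ten of the card's barriers. The estimate came out 2.1 kcal/mol too high, a miss about as large as the card's mean error of 2.3 kcal/mol. At the saddle point, in eight of ten of the card's reactions H4-O3 measures between 1.31 Å and 1.44 Å; the card's estimate is 1.38 Å, the calculated length 1.41 Å; in eight of ten of the card's reactions H5-C9 measures between 1.37 Å and 1.42 Å; the card's estimate is 1.40 Å, the calculated length 1.42 Å; in eight of ten of the card's reactions H4-N4 measures between 1.11 Å and 1.18 Å; the card's estimate is 1.14 Å, the calculated length 1.12 Å; in eight of ten of the card's reactions B5-H5 measures between 1.35 Å and 1.38 Å; the card's estimate is 1.36 Å, the calculated length 1.36 Å.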